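`C[Si](C)(C)O[C:1]1=[CH:6][C:7](=O)[C@H:4]1C`

Look at C7-C4 in `C[Si](C)(C)O[C:1]1=[CH:6][C:7](=O)[C@H:4]1C>>C[Si](C)(C)O/[C:1](=[CH:4]\C)[CH:6]=[C:7]=O`: that bond breaks, and no new bond forms between atoms that stood apart. What happens to the rest? Read it off the drawing, atom by atom. C6-C1 drops to a single bond. C1-C4 rises to a double bond. C7-C6 rises to a double bond as well. Which groups ride along? The oxygen carrying the trimethylsilyl group stays on C1, the methyl group and one hydrogen stay on C4, and the carbonyl oxygen stays on C7. You start with a ring of four atoms, and you end with an open chain. Notice also that C4 is drawn as a stereocentre on the left and as an alkene carbon on the right.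

The step drawn here, read from left to right, is an electrocyclic ring opening of a cyclobutenone to a vinylketene.

Now you know what has to happen to the bonds, so here are the questions for today. How high is the barrier? From which point do you count it? What happens to the figure when you change the level of theory on the same structures? And where does the step end, in energy? Keep all of them open until we reach them.

You need a convention before any energy: what follows is electronic energy at ωB97M-V/def2-TZVP on geometries from B3LYP-D3(BJ)/def2-SVP in the gas phase wherever nothing else is named, with each barrier counted from the reactant at its lowest located minimum. What does the climb come to? The saddle point stands at a barrier of 27.0 kcal/mol at ωB97M-V/def2-TZVP//B3LYP-D3(BJ)/def2-SVP in the gas phase, in electronic energy, above the reactant at its lowest located minimum.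

Now the starting point. You have one molecule here, with no partner to count from. The minimum at the reactant end of the path is a starting point of its own. What do you find from there? You find a barrier of 27.0 kcal/mol at ωB97M-V/def2-TZVP//B3LYP-D3(BJ)/def2-SVP in the gas phase, in electronic energy, above the minimum at the reactant end of the path.

Next, the level of theory. Keeping the structures of the saddle point and of the minima on both sides as B3LYP-D3(BJ)/def2-SVP gave them, the barrier in electronic energy above the reactant at its lowest located minimum in the gas phase is 23.4 kcal/mol at B3LYP-D3(BJ)/def2-SVP, 27.5 kcal/mol at M06-2X/6-31G(d), 26.5 kcal/mol at M06-2X/def2-TZVP, 27.6 kcal/mol at ωB97X-D/def2-TZVP and 27.0 kcal/mol at ωB97M-V/def2-TZVP. How far does each step away from the level of the geometries move the count? Take them one at a time. Set against B3LYP-D3(BJ)/def2-SVP, M06-2X/6-31G(d)//B3LYP-D3(BJ)/def2-SVP raises the barrier, counted from the reactant at its lowest located minimum, by 4.1 kcal/mol, both in electronic energy in the gas phase. Then, set against B3LYP-D3(BJ)/def2-SVP, M06-2X/def2-TZVP//B3LYP-D3(BJ)/def2-SVP raises the barrier, counted from the reactant at its lowest located minimum, by 3.1 kcal/mol, both in electronic energy in the gas phase. Finally, set against B3LYP-D3(BJ)/def2-SVP, ωB97X-D/def2-TZVP//B3LYP-D3(BJ)/def2-SVP raises the barrier, counted from the reactant at its lowest located minimum, by 4.2 kcal/mol, both in electronic energy in the gas phase.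

Where does the step lead? You get a 3.5 kcal/mol reaction energy at B3LYP-D3(BJ)/def2-SVP in the gas phase, in electronic energy, between the minima at the two ends of the path. The path ends with a 5.2 kcal/mol reaction energy at ωB97M-V/def2-TZVP//B3LYP-D3(BJ)/def2-SVP in the gas phase, in electronic energy, between the minima at the two ends of the path.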